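The forecaster could see the structures, the bonds that change, the level and the medium. It could see no number of the calculation. So I start where it started, with the drawing.

Partner A is `[CH:3]#[N+:7][S-:6]`, which bears C3, S6 and N7, and partner B is `[CH:5]1=[CH:8]CCC1`, which bears C5 and C8. Partner A is a chain of three atoms with N7 in the middle. C3 and S6 are its two ends. C3 carries a hydrogen, N7 a formal positive charge and S6 a formal negative charge. C3-N7 is drawn as a triple bond. Partner B is a five-membered ring with one double bond, C8-C5. Two bonds form: C3-C8 and S6-C5. C3-N7 drops to a double bond. C8-C5 drops to a single bond. The product has two fused five-membered rings. That much I can commit to from the drawing alone.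

Now the forecaster's reasoning. The forecaster reasoned that neither partner carried an activating group. It reasoned that partner A was the bare parent with no donor or acceptor to polarize it. It judged partner B to be a plain alkene with no electronic bias. The forecaster expected the barrier to come mainly from bending partner A and from lost translational and rotational freedom. From these thoughts the forecaster inferred a single figure for the barrier.

On the lengths, the forecaster reasoned that the carbon end of partner A was the harder, more localized terminus. It expected C3-C8 to be the more advanced of the two forming bonds. It reasoned that the large, diffuse orbitals of sulfur would allow bonding at longer range. It expected S6-C5 to be the longer contact. The forecaster pictured a partly bent partner A and a slightly pyramidalized alkene. It concluded that the transition state would be central.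

Now I turn to the calculation. The path has a single stage. I fix the reference for the lengths: the path ends with C3-C8 measuring 1.52 Å at the product end of the path and S6-C5 measuring 1.86 Å.

Next I go to the saddle point. The optimised structure has C3-C8 measuring 2.24 Å at the transition state. The forecast of 2.20 Å for C3-C8 came out 0.04 Å too short, which counts as a hit. The sulfur contact comes next, with S6-C5 measuring 2.91 Å. The forecast of 2.50 Å for S6-C5 came out 0.41 Å too short.

Geometry is settled, so I move on to energies. What follows is free energy (low modes after Grimme, 1 atm) at ωB97M-V/def2-TZVP on geometries from B3LYP-D3(BJ)/def2-SVP in the gas phase wherever nothing else is named, with each barrier counted from the complex of the two partners. The step as a whole comes with a reaction energy of -44.9 kcal/mol in free energy (low modes after Grimme, 1 atm) between the minima at the two ends of the path at ωB97M-V/def2-TZVP//B3LYP-D3(BJ)/def2-SVP in the gas phase. I open up the saddle point by its parts. The electronic distortion energy of partner B at B3LYP-D3(BJ)/def2-SVP in the gas phase, 3.9 kcal/mol, is smaller than that of partner A, 12.4 kcal/mol. Beside these stands an electronic interaction energy of -13.1 kcal/mol between the two distorted partners at the transition state at B3LYP-D3(BJ)/def2-SVP in the gas phase. Now the height itself, which is what I came for. Keeping the structures of the saddle point and of the minima on both sides as B3LYP-D3(BJ)/def2-SVP gave them, the barrier in free energy (low modes after Grimme, 1 atm) above the complex of the two partners in the gas phase is 10.5 kcal/mol at B3LYP-D3(BJ)/def2-SVP, 11.9 kcal/mol at B3LYP/6-31G(d), 13.8 kcal/mol at M06-2X/6-311+G(d,p), 14.8 kcal/mol at M06-2X/def2-TZVP and 14.0 kcal/mol at ωB97M-V/def2-TZVP. The blind forecast of 21.0 kcal/mol for the barrier in free energy (low modes after Grimme, 1 atm) above the complex of the two partners at ωB97M-V/def2-TZVP//B3LYP-D3(BJ)/def2-SVP in the gas phase came out 7.0 kcal/mol too high.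

One question remains: how the electrons move, and how far the bonds have come. The frontier orbitals are where I start. Partner A has the HOMO of partner A at -6.3 eV at B3LYP-D3(BJ)/def2-SVP and the LUMO of partner A at -0.7 eV at B3LYP-D3(BJ)/def2-SVP. Partner B has the HOMO of partner B at -6.5 eV at B3LYP-D3(BJ)/def2-SVP and the LUMO of partner B at 0.5 eV at B3LYP-D3(BJ)/def2-SVP. The gap from the HOMO of partner B to the LUMO of partner A at B3LYP-D3(BJ)/def2-SVP, 5.9 eV, is smaller than the gap from the HOMO of partner A to the LUMO of partner B at B3LYP-D3(BJ)/def2-SVP, 6.8 eV. I need one convention for what comes next. The bond orders are of Wiberg's kind, in the IAO basis and the charges are IAO charges, at B3LYP-D3(BJ)/def2-SVP. Partner B has given up 0.04 e of charge at the transition state, and partner A has taken up 0.04 e of charge at the transition state.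

Now the bonds themselves. The new contacts show a bond order of 0.27 for C3-C8 at the transition state and a bond order of 0.21 for S6-C5. The two old multiple bonds show a bond order of 2.25 for C3-N7 and a bond order of 1.64 for C8-C5. I measure these against the product. C3-C8 has covered 27% of the way to its product bond order at the transition state. S6-C5 has covered 22% of the way to its product bond order. On average the two forming bonds stand at 24% of their change in bond order. The blind forecast that the transition state would be central does not hold: the saddle point is early.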